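What changes in this step, and what do I allow for on its barrier between two kinds of calculation?

Let us start from the drawing: `CC[C:7](=[O:8])/[CH:6]=[C:1](/C)[O:9][C:2](=O)c1ccoc1>>CC/[C:7]([O:8][C:2](=O)c1ccoc1)=[CH:6]/[C:1](C)=[O:9]`. In the reactant `CC[C:7](=[O:8])/[CH:6]=[C:1](/C)[O:9][C:2](=O)c1ccoc1`, C7 is a ketone carbon: it bears an ethyl group, a double bond to O8 and a single bond to C6. C6 carries one hydrogen and stands in a double bond to C1. C1 bears a methyl group and O9, and O9 is the link to C2. C2 is an acyl carbon with a carbonyl oxygen of its own, which carries no label, and a furan ring. That ring has five atoms, one of them oxygen, and it is joined through the ring carbon once removed from that oxygen.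

As drawn, from left to right, this step is a 1,5-shift of an acyl group between the two oxygens of an enol ester of a 1,3-dicarbonyl compound.

Count along the chain from O9 through C1, C6 and C7 to O8 and you have five atoms, with the acyl group passing from one end of that chain to the other. C2 is the atom that changes partners: the O8-C2 bond forms and the O9-C2 bond breaks. Four bonds of the chain change order. C7-C6 rises to a double bond, and C1-O9 rises to a double bond. O8-C7 drops to a single bond, and C6-C1 drops to a single bond. The product `CC/[C:7](=[CH:6]/[C:1](C)=[O:9])[O:8][C:2](=O)c1ccoc1` is thus a new enol ester: O8 now links C7 to the acyl group, C7 holds its ethyl group and the new double bond to C6, and C1 is a ketone carbon with O9 as its carbonyl oxygen.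

Gas phase, electronic energies, barriers from the reactant at its lowest located minimum; the geometries come from B3LYP-D3(BJ)/def2-SVP. At B3LYP/def2-SVP this step's barrier is 16.6 kcal/mol, at B3LYP-D3(BJ)/def2-SVP 16.4 kcal/mol: a move by -0.2 kcal/mol. That move has a median of -0.1 kcal/mol in its class (160 steps computed alike) and runs from -1.7 kcal/mol to +0.3 kcal/mol in eight of ten: this step lies inside that span. The class's median move, -0.1 kcal/mol, is small: what counts on a next step of this class computed alike is the allowance: the barrier at B3LYP/def2-SVP with the median added came within 1.6 kcal/mol of the barrier at B3LYP-D3(BJ)/def2-SVP in eight of ten or more of these steps. For this step the sum is 16.5 kcal/mol and the barrier at B3LYP-D3(BJ)/def2-SVP 16.4 kcal/mol: 0.1 kcal/mol apart, within the allowance.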